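`C/[N+:7]([CH2-:2])=[CH:9]/[C:6](C)=[O:4].Br[C:10]#[CH:5]>>C[N:7]1[CH2:2][C:10](Br)=[CH:5][C@H:9]1[C:6](C)=[O:4]`

`C/[N+:7]([CH2-:2])=[CH:9]/c1ccc([N+](=O)[O-])cc1.Br[C:10]#[CH:5]>>C[N:7]1[CH2:2][C:10](Br)=[CH:5][C@@H:9]1c1ccc([N+](=O)[O-])cc1`

Taken from left to right as drawn, each of the two reactions is a 1,3-dipolar cycloaddition of an azomethine ylide to an alkyne.

Both the acetyl member and the 4-nitrophenyl member take the same alkyne, with bromine on C10 and hydrogen on C5, and the same ylide frame: a methyl group and the methylene end C2 on the positively charged N7, and a double bond from N7 to C9. C2 carries the negative charge. That alkyne and that ylide stand on the left-hand side of each reaction as two separate molecules. On the right-hand side stands one molecule, built on a five-membered ring with one nitrogen atom. In both members the ring runs N7, C2, C10, C5, C9 and back to N7. Two bonds are new on the right-hand side: C9-C5 and C2-C10. The triple bond C5-C10 of the left-hand side is a double bond there, the double bond between N7 and C9 is a single bond, and the formal charges on N7 and C2 are gone. No atom has lost a neighbour. The one group that is changed is the one on C9: an acetyl group in the acetyl member, a 4-nitrophenyl group in the 4-nitrophenyl member. On both sides of each reaction it sits directly on C9, an atom that gains a new bond. The acetyl group is attached through its carbonyl carbon C6, which carries O4 and a methyl group. The 4-nitrophenyl group is attached through a ring carbon, and its nitro group sits on the opposite carbon of that ring, at a remove from the atoms whose bonds change.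

Both reaction energies are defined alike: the difference between the separate, relaxed molecules of the two sides, with the left-hand side subtracted; the same structures, those optimised at B3LYP-D3(BJ)/def2-SVP, are used at both levels; lower means further towards the negative; at 1.0 kcal/mol or less apart, two reaction energies are too close to call; what is compared throughout is the electronic reaction energy in the gas phase.

The acetyl member's reaction energy at B3LYP-D3(BJ)/def2-SVP amounts to -75.0 kcal/mol, the 4-nitrophenyl member's to -84.5 kcal/mol; the difference comes to 9.5 kcal/mol, and the lower value belongs to the 4-nitrophenyl member.

Taken at ωB97M-V/def2-TZVP, the reaction energy is -78.1 kcal/mol in the acetyl member's case and -90.2 kcal/mol in the 4-nitrophenyl member's; the difference comes to 12.1 kcal/mol, and the lower value belongs to the 4-nitrophenyl member.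

Subtracting the acetyl member's reaction energy from the 4-nitrophenyl member's gives the energy of a formal exchange: the 4-nitrophenyl member's reaction forwards, the acetyl member's backwards.

The acetyl member's reaction energy shifts by -3.1 kcal/mol between B3LYP-D3(BJ)/def2-SVP and ωB97M-V/def2-TZVP; the 4-nitrophenyl member's shifts by -5.7 kcal/mol; that takes the difference from -9.5 kcal/mol to -12.1 kcal/mol: a change of 2.6 kcal/mol.

In this class, where 876 pairs of 582 reactions are counted, the median shift of a reaction energy is 3.6 kcal/mol in size, the median change of a difference 0.9 kcal/mol; eight in ten differences change by 2.0 kcal/mol or less; a lower member is named at B3LYP-D3(BJ)/def2-SVP in 763 pairs; at ωB97M-V/def2-TZVP that member stays lower in 737, gives way in 1, and the call is too close in 25; this pair is one of the pairs counted for the class.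

For a pair of the class that was not counted, take the difference at ωB97M-V/def2-TZVP to be its value at B3LYP-D3(BJ)/def2-SVP: within 2.0 kcal/mol of that value eight times out of ten; the ranking is kept in 737 of 763 ranked pairs; single reaction energies are shifted at least twice as much, 3.6 kcal/mol against 0.9 kcal/mol in the median; the 2.0 kcal/mol reflects how the differences scatter, not how accurate either level is.

This pair: a change of 2.6 kcal/mol in the difference, outside the 2.0 kcal/mol that covers eight pairs in ten; the 4-nitrophenyl member stays the lower member, at B3LYP-D3(BJ)/def2-SVP and at ωB97M-V/def2-TZVP.

How often such an estimate holds was counted on some computed cases of the class; for further cases it may hold less often.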